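The groups on and next to the reacting atoms can be read straight off the reaction as drawn, `O=[C:8]=[CH2:4].N#C[C:9]#[CH:6]>>N#C[C:9]1=[CH:6][CH2:4][C:8]1=O`. As drawn, from left to right, this step is a [2+2] cycloaddition of a ketene with an alkyne to a cyclobutenone. In the ketene `O=[C:8]=[CH2:4]`, C8 is the central carbon of the cumulated system: it holds the oxygen atom through a double bond and is tied to C4 through a further double bond. C4 is a methylene end, with two hydrogen atoms as its sole substituents, and the oxygen atom is the one heteroatom in this molecule. The alkyne `N#C[C:9]#[CH:6]` has its triple bond between C9 and C6. C9 bears the cyano group, attached through the cyano carbon, and that group holds a carbon-nitrogen triple bond of its own. C6 is the alkyne terminus and bears one hydrogen atom. Each molecule brings a carbon that carries hydrogen, C4 and C6, and a carbon that carries a group with a heteroatom, C8 and C9. Two bonds form between the molecules. C4-C6 links the methylene end to the alkyne terminus, and C8-C9 links the central carbon of the ketene to the carbon bearing the cyano group. Within the molecules, C4-C8 drops to a single bond, and C9-C6, a triple bond in the alkyne, is drawn as a double bond in the product. No atom is lost from either molecule. The product `N#C[C:9]1=[CH:6][CH2:4][C:8]1=O` contains a new ring of four carbon atoms, in which C8 is a ring ketone carbon with its oxygen atom, C9 carries the cyano group on the ring double bond, C6 carries its hydrogen atom on that same double bond, and C4 is a ring methylene group. On geometries from B3LYP-D3(BJ)/def2-SVP throughout: electronic energies in the gas phase, with barriers from the separated molecules. From B3LYP/def2-SVP to B3LYP-D3(BJ)/def2-SVP this step's barrier goes from 34.9 kcal/mol to 30.6 kcal/mol: by -4.3 kcal/mol. In its class, 51 steps computed alike, the same change comes to -6.5 kcal/mol in the median and to between -8.1 kcal/mol and -4.7 kcal/mol in eight of ten: this step lies over the upper end of that span. In eight of ten or more of these steps the class's median, added to the barrier at B3LYP/def2-SVP, gave the barrier at B3LYP-D3(BJ)/def2-SVP to within 1.8 kcal/mol: on a next step of the class computed alike allow for that much. For this step the sum did not come within the allowance: 28.4 kcal/mol, 2.2 kcal/mol from its barrier at B3LYP-D3(BJ)/def2-SVP; without the median added the miss is 4.3 kcal/mol; this step is one of the 51 steps counted.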